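`C[C:9](=[CH2:2])[O:5][CH2:1]/[CH:7]=[CH:8]/c1ccc(Cl)cc1`

How far does the barrier of this step depend on the level of theory used to work it out?

The ring to look at has six atoms and exists at the saddle point: C2, C9, O5, C1, C7 and C8. Here is the reaction as drawn: `C[C:9](=[CH2:2])[O:5][CH2:1]/[CH:7]=[CH:8]/c1ccc(Cl)cc1>>C[C:9]([CH2:2][C@H:8](c1ccc(Cl)cc1)[CH:7]=[CH2:1])=[O:5]`. Walk along the reactant atom by atom. C2 is doubly bonded to C9, C9 carries a methyl group and O5, O5 is joined to C1, C1 is joined to C7, and C7 is doubly bonded to C8, which bears the chlorophenyl group. Now look at the product. C2 is joined to C8, C8 keeps the chlorophenyl group and is still joined to C7, C7 is doubly bonded to C1, and C9 carries the methyl group and a double bond to O5. Reading the two sides against each other, C2-C8 forms and O5-C1 breaks. C9-O5 rises to a double bond, as does C1-C7, while C2-C9 and C7-C8 each drop to a single bond. As drawn, from left to right, this step is a Claisen-type [3,3]-sigmatropic rearrangement of an allyl vinyl or allyl aryl ether, sulfide or amine.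

At the saddle point, those six atoms lie in a chair. That structure and the minima on both sides were optimised at B3LYP-D3(BJ)/def2-SVP in gas phase, and B3LYP/def2-SVP and ωB97X-D/def2-TZVP are single points on those geometries. That leaves three levels and some open questions. What does the dispersion term do to this barrier? What does going to the third level do to it? And how high is the barrier at each of the three?

Read every energy from here on with this convention in mind: unless something else is named, an energy here is an electronic energy at B3LYP-D3(BJ)/def2-SVP in the gas phase and a barrier is counted from the reactant at its lowest located minimum.

Start with the two levels that differ by the dispersion term. At B3LYP-D3(BJ)/def2-SVP, in electronic energy, the D3(BJ) dispersion term lowers the barrier, counted from the reactant at its lowest located minimum, by 4.9 kcal/mol. Now turn to the third level. From B3LYP-D3(BJ)/def2-SVP to ωB97X-D/def2-TZVP//B3LYP-D3(BJ)/def2-SVP the barrier, counted from the reactant at its lowest located minimum, rises by 5.2 kcal/mol; both barriers are in electronic energy in the gas phase.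

Now for the barriers themselves, in the same order of levels. The step has a barrier that comes to 27.5 kcal/mol in electronic energy above the reactant at its lowest located minimum at B3LYP-D3(BJ)/def2-SVP in the gas phase. Beside it stands a barrier that comes to 32.4 kcal/mol in electronic energy above the reactant at its lowest located minimum at B3LYP/def2-SVP//B3LYP-D3(BJ)/def2-SVP in the gas phase. The third level gives the step a barrier that comes to 32.7 kcal/mol in electronic energy above the reactant at its lowest located minimum at ωB97X-D/def2-TZVP//B3LYP-D3(BJ)/def2-SVP in the gas phase.

Now the reaction energies, in that order again. The step has a reaction energy of -14.7 kcal/mol in electronic energy between the reactant and the product, each at its lowest located minimum at B3LYP-D3(BJ)/def2-SVP in the gas phase. Next comes a reaction energy of -11.1 kcal/mol in electronic energy between the reactant and the product, each at its lowest located minimum at B3LYP/def2-SVP//B3LYP-D3(BJ)/def2-SVP in the gas phase. The third level gives a reaction energy of -17.3 kcal/mol in electronic energy between the reactant and the product, each at its lowest located minimum at ωB97X-D/def2-TZVP//B3LYP-D3(BJ)/def2-SVP in the gas phase.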